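How close can somebody get to this transition state from the structures alone?

Let us test that on one case. What the forecaster could see were the structures, the bonds that change, the level and the medium. What it could not see was any number of the calculation. The reaction in front of it was `COC(=O)c1ccc([C@@H:1]([F:8])[CH2:7][SiH2:6]C)cc1>>COC(=O)c1ccc([CH:1]=[CH2:7])cc1.C[SiH2:6][F:8]`.

The step drawn here, read from left to right, is a four-centre beta-elimination of a 2-substituted ethylsilane.

Read the left side slowly. C1 carries F8 and a benzene ring, and the para position of that ring bears a methyl ester group. C7 is the neighbour of C1, a methylene carbon joined to Si6, and Si6 carries a methyl group and two hydrogens. Comparing the two sides, Si6-F8 forms, Si6-C7 breaks and C1-F8 breaks, and C7-C1 rises to a double bond.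

Now the forecaster's line of thought. The forecaster reasoned that all three bond changes would run within one cyclic arrangement of Si6, C7, C1 and F8, and that this arrangement would force them to overlap. It thought C1-F8 would be the hardest part to break. The forecaster argued that positive charge at C1 would spread into the benzene ring. It reasoned that the silyl group on C7 would push electron density into the emptying orbital at C1. It pictured silicon as a large atom that could begin to accept fluorine while still bound to C7. The forecaster expected C1-F8 to be stretched beyond its normal length without being severed, and it expected Si6-F8 to be substantially made. The forecaster argued that the step should release energy, since the new silicon-fluorine bond should be much stronger than the carbon-fluorine bond lost. It judged the barrier by setting the demands of the cyclic arrangement against that electronic help and that release of energy. It thought the transition state would be central on the reaction coordinate.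

Now we can turn to the calculation, one item at a time. Energies are given in enthalpy at ωB97M-V/def2-TZVP//B3LYP-D3(BJ)/def2-SVP in the gas phase and a barrier is counted from the reactant at its lowest located minimum, unless something else is named. The path has a single stage, and its saddle point has a single imaginary frequency of 445i cm-1. Setting the two ends of the step side by side, the calculation has a reaction energy of -18.6 kcal/mol in enthalpy between the separate, relaxed molecules of the two sides at ωB97M-V/def2-TZVP//B3LYP-D3(BJ)/def2-SVP in the gas phase.

How high is the saddle point? Keeping the structures of the saddle point and of the minima on both sides as B3LYP-D3(BJ)/def2-SVP gave them, the barrier in enthalpy above the reactant at its lowest located minimum in the gas phase is 30.6 kcal/mol at B3LYP-D3(BJ)/def2-SVP, 28.8 kcal/mol at B3LYP/6-31G(d), 32.9 kcal/mol at ωB97X-D/6-311+G(d,p), 35.5 kcal/mol at ωB97X-D/def2-SVP and 29.1 kcal/mol at ωB97M-V/def2-TZVP. The blind forecast of 32.0 kcal/mol for the barrier in enthalpy above the reactant at its lowest located minimum at ωB97M-V/def2-TZVP//B3LYP-D3(BJ)/def2-SVP in the gas phase was 2.9 kcal/mol too high.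

Next, the atoms around fluorine. For the new bond, the optimised structure has Si6-F8 at 1.91 Å at the transition state, against Si6-F8 at 1.64 Å at the product end of the path. The blind forecast of 1.95 Å for Si6-F8 at the transition state was 0.04 Å too long, which counts as a hit. On the carbon side, the path runs through C1-F8 at 1.39 Å at the reactant end of the path and then C1-F8 at 1.93 Å at the transition state. The forecast of 1.95 Å for C1-F8 was 0.02 Å too long, which counts as a hit. The remaining bond at silicon comes with Si6-C7 at 1.91 Å at the reactant end of the path and then Si6-C7 at 2.07 Å at the transition state.

A second measure comes next. By bond order is meant the Wiberg bond order in the IAO basis, by charge the IAO charge, at B3LYP-D3(BJ)/def2-SVP. The saddle point has a bond order of 0.33 for Si6-F8 at the transition state and a bond order of 1.29 for C7-C1. For the two breaking bonds, the bond order of C1-F8 at the transition state, 0.29, is smaller than that of Si6-C7, 0.57. C1-F8 has made 66% of its change in bond order at the transition state, and Si6-C7 has made 37% of its change in bond order. On the new bond, Si6-F8 has made 47% of its change in bond order. At the transition state, C1-F8 is further along than Si6-C7, and along the path Si6-C7 lags behind C1-F8.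

The motion across the saddle point can be split up as well. Of the stretching of the three forming and breaking bonds in the imaginary mode, C1-F8 makes up 60%, and of the stretching of the three forming and breaking bonds in the imaginary mode, Si6-F8 makes up 23%. Of the stretching of the three forming and breaking bonds in the imaginary mode, Si6-C7 makes up 17%.

The two atoms of the new bond also have charges to report. For fluorine, the path has F8 with a charge of -0.33 e at the reactant end of the path and then F8 with a charge of -0.52 e at the transition state. For silicon, it has Si6 with a charge of 0.79 e at the reactant end of the path and then Si6 with a charge of 0.94 e at the transition state.

That leaves the step as a whole. Here the three forming and breaking bonds have made 50% of their change in bond order on average, and the structure has a synchronicity of 0.84 at the transition state. The blind forecast that the transition state would be central holds: the saddle point is central.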